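The methyl member is `[BH3-:6][NH3+:5].C/[CH:1]=[N:9]/C>>[BH2:6][NH2:5].C[CH2:1][NH:9]C`, and the 3-chlorophenyl member is `[BH3-:6][NH3+:5].C/[N:9]=[CH:1]/c1cccc(Cl)c1>>[BH2:6][NH2:5].C[NH:9][CH2:1]c1cccc(Cl)c1`.

The pair shown is made of two reactions of a single class: each time, from left to right as drawn, a transfer of two hydrogens from an amine borane to an imine.

In both reactions the left-hand side holds the amine borane `[BH3-:6][NH3+:5]` and the right-hand side holds `[BH2:6][NH2:5]`, with two hydrogens left on each of B6 and N5. The methyl member has the imine `C/[CH:1]=[N:9]/C` on the left and the amine `C[CH2:1][NH:9]C` on the right; the 3-chlorophenyl member has the imine `C/[N:9]=[CH:1]/c1cccc(Cl)c1` and the amine `C[NH:9][CH2:1]c1cccc(Cl)c1` in those places. The bond changes are the same for the two members. The right-hand side has H5-N9 and H6-C1, two bonds absent on the left. H5-N5 and B6-H6 are gone from the right-hand side. C1-N9, a double bond in the imine, drops to a single bond in the amine. The one change from member to member is the group on C1: a methyl group in the methyl member, a 3-chlorophenyl group in the 3-chlorophenyl member. On each side it is bonded directly to C1, an atom whose bonds change. In the 3-chlorophenyl group the chlorine stands further off, on a ring carbon with one ring carbon between it and the ring carbon bonded to C1.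

The four reaction energies are electronic energies, computed for the gas phase; lower means further towards the negative; at 1.0 kcal/mol or less apart, two reaction energies are too close to call; reactants and products keep the structures optimised at B3LYP-D3(BJ)/def2-SVP, at whichever level their energy is computed; right-hand side less left-hand side, taken between the separate, relaxed molecules of the two sides: that is either member's reaction energy. Taken at B3LYP/def2-SVP, the reaction energy is -26.3 kcal/mol in the methyl member's case and -23.0 kcal/mol in the 3-chlorophenyl member's, so that the methyl member lies 3.3 kcal/mol lower. The methyl member's reaction energy at B3LYP-D3(BJ)/def2-SVP amounts to -26.5 kcal/mol, the 3-chlorophenyl member's to -24.1 kcal/mol, so that the methyl member lies 2.4 kcal/mol lower. Run the 3-chlorophenyl member's reaction forwards and the methyl member's backwards, on paper: the energy of that exchange is the 3-chlorophenyl member's reaction energy less the methyl member's. The shifts from B3LYP/def2-SVP to B3LYP-D3(BJ)/def2-SVP are -0.2 kcal/mol (the methyl member) and -1.1 kcal/mol (the 3-chlorophenyl member); with its sign, the difference is +3.3 kcal/mol before and +2.4 kcal/mol after the change, 0.9 kcal/mol apart. Within the class (152 counted pairs from 126 reactions), this change of level shifts a reaction energy by 0.3 kcal/mol and the difference within a pair by 0.2 kcal/mol, median sizes; in eight pairs out of ten the difference changes by at most 0.7 kcal/mol; ranking is possible at B3LYP/def2-SVP for 98 pairs: at B3LYP-D3(BJ)/def2-SVP the ranking comes out the same in 90, opposite in none, too close to call in 8; this pair is one of the pairs counted for the class. In the case of one more pair from this class, take the difference as it stands at B3LYP/def2-SVP and use that value at B3LYP-D3(BJ)/def2-SVP: eight pairs out of ten stay within 0.7 kcal/mol; of the 98 ranked pairs the ranking survives in 90; one reaction energy alone shifts by 0.3 kcal/mol in the median, more than the 0.2 kcal/mol of a difference but short of double; what is measured is the change of level, not the error of either level. For this pair the rule is off by 0.9 kcal/mol, a miss outside the 0.7 kcal/mol that covers eight pairs in ten; the ranking is the same both times: the methyl member lies lower at B3LYP/def2-SVP and at B3LYP-D3(BJ)/def2-SVP.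

How often such an estimate holds was counted on some computed cases of the class; for further cases it may hold less often.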